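What sits on the reacting atoms? In `C[C:8](N)([NH:5]C(=O)O)[CH3:1]`, a carbamic acid, C8 bears an amino group and two methyl groups, one of them built on the labelled carbon C1, and its fourth bond runs to N5. N5 bears H5 and the carboxyl group. The whole step as drawn is `C[C:8](N)([NH:5]C(=O)O)[CH3:1]>>C/[C:8](N)=[N:5]/C(=O)O.[CH4:1]`. A class here gathers steps in which the same bonds change; in this step a carbon-hydrogen bond forms, a carbon-carbon bond breaks, a hydrogen-nitrogen bond breaks and a carbon-nitrogen single bond becomes a double bond; its fellow members are steps that start from one molecule, from two public data sets, recomputed here. In the steps of one class the same bonds change and the same ones share an atom; the members have at most 9 non-hydrogen atoms.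

Which bonds are lost? C8-C1 breaks, and the methyl group built on C1 parts from C8. N5-H5 breaks as well, in the same step.

What takes up H5? The carbon C1 does. C1-H5 forms, the one new bond of the step, and the methyl group with this hydrogen comes away as methane, `C`. One molecule of reactant ends as two molecules.

How are the reacting atoms linked at the saddle point? C1, H5, N5 and C8 form a ring of four atoms there, with H5 between C1 and N5.

What is new in the other product? C8-N5 rises to a double bond. The product `C/[C:8](N)=[N:5]/C(=O)O` is an amidine: C8 now bears one methyl group, the amino group and the double bond to N5, and N5 bears the carboxyl group and no hydrogen.

The two barriers told here count from the minimum at the reactant end of the path; in this class one molecule passes through the saddle point; all at B3LYP-D3(BJ)/def2-SVP, geometries and harmonic frequencies too, as an ideal gas at 298.15 K and 1 atm. The Gibbs free energy of activation is the electronic barrier plus the changes in zero-point energy and thermal enthalpy, plus the entropy term, which is minus the temperature times the change in entropy. A correction of -7.3 kcal/mol leads from this step's barrier of 80.6 kcal/mol in electronic energy to 73.3 kcal/mol in free energy. One molecule keeps its translation and nearly all its rotation: the entropy term alone comes to -1.7 kcal/mol. The class is counted over 163 steps: their median correction is -5.2 kcal/mol, and four in five of them fall between -7.4 kcal/mol and -3.5 kcal/mol; the step told here lies inside that range. A margin of 2.2 kcal/mol around the electronic barrier less 5.2 kcal/mol took in at least four in five of these steps: keep it for a further step. Here: 75.4 kcal/mol with the median correction, 73.3 kcal/mol by the calculation: 2.1 kcal/mol apart, inside the margin.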